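`CNC(=O)[C:7](/[CH:9]=[CH:8]\[CH:1]=[CH2:4])=[CH2:2]>>CNC(=O)[C:7]1=[CH:9][CH:8]=[CH:1][CH2:4][CH2:2]1`

`OC[C:7](/[CH:9]=[CH:8]\[CH:1]=[CH2:4])=[CH2:2]>>OC[C:7]1=[CH:9][CH:8]=[CH:1][CH2:4][CH2:2]1`

As drawn, from left to right, either reaction is a 6 pi electrocyclic ring closure.

The single change is the group on C7. The methylcarbamoyl member has an amide carbonyl carbon bonded to C7, and the amide nitrogen carries a methyl. The hydroxymethyl member has a methylene carbon bonded to C7, and that carbon carries a hydroxyl.

The rest of the drawing is shared. Each reactant is an open chain of six carbons running C2, C7, C9, C8, C1, C4, with C2 and C4 as the methylene ends. The double bonds are C7-C2, C8-C9 and C4-C1, and C8-C9 is drawn cis, with C7 and C1 on the same side of it.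

In both reactions the two ends join: C4-C2 forms, and no bond breaks as drawn. C4-C1, C8-C9 and C7-C2 each drop to a single bond, while C1-C8 and C9-C7 each rise to a double bond.

The group's own bond to C7 stays as it is. C7 is not an end of the new bond; it stands directly next to C2, which is.

Each product is a cyclohexadiene, a six-membered carbon ring with two double bonds. In it, C7 is a ring carbon carrying the group, doubly bonded to C9.

Gaps of 1.0 kcal/mol or less are left uncalled; electronic energy and the gas phase apply to every barrier here; one set of geometries, from B3LYP-D3(BJ)/def2-SVP, serves both levels; either member's barrier starts from the reactant at its lowest located minimum.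

At B3LYP-D3(BJ)/def2-SVP, the methylcarbamoyl member has a barrier of 24.9 kcal/mol and the hydroxymethyl member one of 26.0 kcal/mol; the gap is 1.1 kcal/mol, and the lower barrier is the methylcarbamoyl member's.

The methylcarbamoyl member's barrier stands at 28.3 kcal/mol and the hydroxymethyl member's at 27.8 kcal/mol at ωB97M-V/def2-TZVP; the gap, 0.5 kcal/mol, is too close to call.

The change from B3LYP-D3(BJ)/def2-SVP to ωB97M-V/def2-TZVP moves the methylcarbamoyl member's barrier by +3.4 kcal/mol and the hydroxymethyl member's by +1.8 kcal/mol; the gap between the two, counted as the hydroxymethyl member's barrier less the methylcarbamoyl member's, changes from +1.1 kcal/mol to -0.5 kcal/mol, by 1.6 kcal/mol.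

For the 108 pairs counted in this class, which 88 reactions make up, the same change of level moves a barrier by 2.4 kcal/mol in the median and a pair's gap by 0.7 kcal/mol, sizes without sign; eight of ten gaps move by 1.4 kcal/mol or less; where the gap is called at B3LYP-D3(BJ)/def2-SVP, in 74 pairs, the order holds at ωB97M-V/def2-TZVP in 47, turns in none and is too close to call in 27; this pair is among those counted.

With a further pair of the class in view, the gap at B3LYP-D3(BJ)/def2-SVP stands for the gap at ωB97M-V/def2-TZVP, give or take 1.4 kcal/mol in eight cases of ten; a barrier by itself moves by 2.4 kcal/mol in the median, at least twice as far as a gap (0.7 kcal/mol); the 1.4 kcal/mol comes from the spread of the gaps' moves and says nothing of the error of either level.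

With 1.6 kcal/mol, the move of this pair's gap lies beyond the allowance of 1.4 kcal/mol; the methylcarbamoyl member has the lower barrier at B3LYP-D3(BJ)/def2-SVP; at ωB97M-V/def2-TZVP the two are too close to call.

How often such an estimate holds was counted on some computed cases of the class; for further cases it may hold less often.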